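Question: how high is the barrier of the step below, and how far does the number differ from one level of theory to another on one set of optimised structures?

The azide `CC(C)[N:7]=[N+:4]=[N-:1]` carries an isopropyl group on N7, and its other end, N1, bears no substituent. The alkyne `c1cc([C:2]#[CH:5])co1` has a furan ring on C2, while C5 bears a hydrogen. The product is `CC(C)[n:7]1[n:4][n:1][c:2](-c2ccoc2)[cH:5]1`: the isopropyl group stands on N7 of a new five-membered ring, with the furan ring on C2 and the hydrogen on C5. The step drawn here, read from left to right, is a 1,3-dipolar cycloaddition of an azide to an alkyne. Two bonds form, N7-C5 and N1-C2. At the saddle point the reacting atoms form a ring of five atoms.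

That saddle point and the minima on both sides were optimised at B3LYP-D3(BJ)/def2-SVP in the gas phase, and every other level is a single point on those geometries. What are the barrier and the reaction energy at the geometry's own level, and what do the other levels give for each?

What follows is electronic energy at B3LYP-D3(BJ)/def2-SVP in the gas phase, with each barrier counted from the separated molecules, wherever nothing else is named. The calculation finds a 13.6 kcal/mol barrier in electronic energy above the separated molecules at B3LYP-D3(BJ)/def2-SVP in the gas phase. For the step as a whole there is a -74.9 kcal/mol reaction energy in electronic energy between the separate, relaxed molecules of the two sides at B3LYP-D3(BJ)/def2-SVP in the gas phase.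

Now the single points, taken in turn. The first gives an 18.7 kcal/mol barrier in electronic energy above the separated molecules at B3LYP/6-31G(d)//B3LYP-D3(BJ)/def2-SVP in the gas phase. Its companion for the whole step is a -70.0 kcal/mol reaction energy in electronic energy between the separate, relaxed molecules of the two sides at B3LYP/6-31G(d)//B3LYP-D3(BJ)/def2-SVP in the gas phase. How far does that barrier stand from the starting one? From B3LYP-D3(BJ)/def2-SVP to B3LYP/6-31G(d)//B3LYP-D3(BJ)/def2-SVP the barrier, counted from the separated molecules, rises by 5.1 kcal/mol; both barriers are in electronic energy in the gas phase. The second gives a 17.7 kcal/mol barrier in electronic energy above the separated molecules at B3LYP-D3(BJ)/def2-TZVP//B3LYP-D3(BJ)/def2-SVP in the gas phase. Beside it stands a -66.6 kcal/mol reaction energy in electronic energy between the separate, relaxed molecules of the two sides at B3LYP-D3(BJ)/def2-TZVP//B3LYP-D3(BJ)/def2-SVP in the gas phase. From B3LYP-D3(BJ)/def2-SVP to B3LYP-D3(BJ)/def2-TZVP//B3LYP-D3(BJ)/def2-SVP the barrier, counted from the separated molecules, rises by 4.1 kcal/mol; both barriers are in electronic energy in the gas phase.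

What does PBE0-D3(BJ)/def2-TZVP give? The answer for the saddle point is a 16.9 kcal/mol barrier in electronic energy above the separated molecules at PBE0-D3(BJ)/def2-TZVP//B3LYP-D3(BJ)/def2-SVP in the gas phase. For the whole step it is a -77.8 kcal/mol reaction energy in electronic energy between the separate, relaxed molecules of the two sides at PBE0-D3(BJ)/def2-TZVP//B3LYP-D3(BJ)/def2-SVP in the gas phase. From B3LYP-D3(BJ)/def2-SVP to PBE0-D3(BJ)/def2-TZVP//B3LYP-D3(BJ)/def2-SVP the barrier, counted from the separated molecules, rises by 3.3 kcal/mol; both barriers are in electronic energy in the gas phase.

Two single points remain. The first of these has a 19.1 kcal/mol barrier in electronic energy above the separated molecules at M06-2X/6-311+G(d,p)//B3LYP-D3(BJ)/def2-SVP in the gas phase. The whole step there has a -74.2 kcal/mol reaction energy in electronic energy between the separate, relaxed molecules of the two sides at M06-2X/6-311+G(d,p)//B3LYP-D3(BJ)/def2-SVP in the gas phase. From B3LYP-D3(BJ)/def2-SVP to M06-2X/6-311+G(d,p)//B3LYP-D3(BJ)/def2-SVP the barrier, counted from the separated molecules, rises by 5.5 kcal/mol; both barriers are in electronic energy in the gas phase. The final level has a 21.7 kcal/mol barrier in electronic energy above the separated molecules at M06-2X/def2-TZVP//B3LYP-D3(BJ)/def2-SVP in the gas phase. Its figure for the whole step is a -71.6 kcal/mol reaction energy in electronic energy between the separate, relaxed molecules of the two sides at M06-2X/def2-TZVP//B3LYP-D3(BJ)/def2-SVP in the gas phase. From B3LYP-D3(BJ)/def2-SVP to M06-2X/def2-TZVP//B3LYP-D3(BJ)/def2-SVP the barrier, counted from the separated molecules, rises by 8.1 kcal/mol; both barriers are in electronic energy in the gas phase.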